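`C=C[N:6]=[N+:7]=[N-:5].CC(C)[C:1]1=[CH:3]CCC1`

How high is the barrier of this step, and how does the number depend on its starting point, its level and its medium?

In the azide, N6 carries the vinyl group and N5 is the terminal nitrogen. The alkene holds its double bond inside a five-membered ring. C1 carries the isopropyl group and C3 carries one hydrogen. The step as drawn is `C=C[N:6]=[N+:7]=[N-:5].CC(C)[C:1]1=[CH:3]CCC1>>C=C[N:6]1[N:7]=[N:5][C@:1]2(C(C)C)CCC[C@H:3]12`.

As drawn, from left to right, this step is a 1,3-dipolar cycloaddition of an azide to an alkene.

Two bonds form, N6-C3 and N5-C1. C3-C1 drops to a single bond, N6-N7 drops to a single bond, and a new ring closes through N6, N7, N5, C1 and C3.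

The forecaster reasoned that the hydrocarbon alkene offered no strong donor or acceptor to narrow the frontier gap with the azide. It expected the new bond at the isopropyl-bearing carbon C1 to make the step slower than an addition to a simple terminal alkene. The forecaster reasoned that trading two pi bonds for two sigma bonds would release energy. It expected the new fused ring, the quaternary centre and a loss of the vinyl group's conjugation to temper that gain, but it was mistaken about that loss, as the vinyl group stays conjugated with the lone pair of N6 in the product.

For the numbers, unless the sentence names something else, read every energy as electronic energy at ωB97M-V/def2-TZVP on geometries from B3LYP-D3(BJ)/def2-SVP in the gas phase and every barrier as measured from the separated molecules. On that convention the calculation gives a 19.4 kcal/mol barrier in electronic energy above the separated molecules at ωB97M-V/def2-TZVP//B3LYP-D3(BJ)/def2-SVP in the gas phase. The blind forecast of 23.0 kcal/mol for the barrier in electronic energy above the separated molecules at ωB97M-V/def2-TZVP//B3LYP-D3(BJ)/def2-SVP in the gas phase lies 3.6 kcal/mol over the calculated value.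

The second starting point is the complex of the two partners, and there the saddle point stands at a 23.4 kcal/mol barrier in electronic energy above the complex of the two partners at ωB97M-V/def2-TZVP//B3LYP-D3(BJ)/def2-SVP in the gas phase. Counted from the complex of the two partners the barrier in electronic energy at B3LYP-D3(BJ)/def2-SVP in the gas phase is 5.8 kcal/mol higher than counted from the separated molecules. One caution: in a basis of this size each partner borrows the other's basis functions once the two are close, which lowers the complex and the transition state by a few kcal/mol against the separated molecules (basis-set superposition).

Turning to the level of theory, one set of structures, the saddle point and the minima on both sides as optimised at B3LYP-D3(BJ)/def2-SVP, gives a barrier in electronic energy above the separated molecules in the gas phase of 12.4 kcal/mol at B3LYP-D3(BJ)/def2-SVP, 20.3 kcal/mol at B3LYP/6-31G(d), 12.9 kcal/mol at PBE0-D3(BJ)/def2-SVP and 19.4 kcal/mol at ωB97M-V/def2-TZVP. Read as a shift, from B3LYP-D3(BJ)/def2-SVP to B3LYP/6-31G(d)//B3LYP-D3(BJ)/def2-SVP the barrier, counted from the separated molecules, rises by 7.9 kcal/mol; both barriers are in electronic energy in the gas phase. In the second comparison, from B3LYP-D3(BJ)/def2-SVP to PBE0-D3(BJ)/def2-SVP//B3LYP-D3(BJ)/def2-SVP the barrier, counted from the separated molecules, moves by 0.5 kcal/mol: the two values count as about the same; both barriers are in electronic energy in the gas phase.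

The medium comes last, with acetonitrile as the opening case: at B3LYP-D3(BJ)/def2-SVP, in electronic energy, a conductor-like polarizable continuum model of acetonitrile in place of the gas phase moves the barrier, counted from the separated molecules, by 0.9 kcal/mol: the two values count as about the same; at B3LYP-D3(BJ)/def2-SVP, in electronic energy, the SMD (solvation model based on density) continuum model of acetonitrile in place of the gas phase moves the barrier, counted from the separated molecules, by 0.2 kcal/mol: the two values count as about the same. Toluene is the remaining case: at B3LYP-D3(BJ)/def2-SVP, in electronic energy, a conductor-like polarizable continuum model of toluene in place of the gas phase moves the barrier, counted from the separated molecules, by 0.6 kcal/mol: the two values count as about the same; at B3LYP-D3(BJ)/def2-SVP, in electronic energy, the SMD (solvation model based on density) continuum model of toluene in place of the gas phase moves the barrier, counted from the separated molecules, by 0.3 kcal/mol: the two values count as about the same.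

That leaves the question of where the step leads. The step has a reaction energy that comes to -26.4 kcal/mol in electronic energy between the minima at the two ends of the path at B3LYP-D3(BJ)/def2-SVP in the gas phase. It also has a reaction energy that comes to -30.7 kcal/mol in electronic energy between the minima at the two ends of the path at ωB97M-V/def2-TZVP//B3LYP-D3(BJ)/def2-SVP in the gas phase. The calculation adds a reaction energy that comes to -38.8 kcal/mol in electronic energy between the separate, relaxed molecules of the two sides at ωB97M-V/def2-TZVP//B3LYP-D3(BJ)/def2-SVP in the gas phase. The blind forecast of -27.0 kcal/mol for the reaction energy in electronic energy between the separate, relaxed molecules of the two sides at ωB97M-V/def2-TZVP//B3LYP-D3(BJ)/def2-SVP in the gas phase lies 11.8 kcal/mol over the calculated value.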